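`O=c1o[cH:7][c:1](-c2ccccc2)[cH:6][cH:4]1.[CH:3]#[CH:5]>>O=C1O[C@H:7]2[C:1](c3ccccc3)=[CH:6][C@@H:4]1[CH:3]=[CH:5]2`

`O=c1o[cH:7][c:1](-c2ccccc2)[cH:6][cH:4]1.OC[C:5]#[CH:3]>>O=C1O[C@@H:7]2[C:1](c3ccccc3)=[CH:6][C@H:4]1[CH:3]=[C:5]2CO`

The two reactions shown share their class: either one, taken from left to right as drawn, is a Diels-Alder reaction of a 2-pyrone with an alkyne.

Same in both: the left-hand side pairs an alkyne, triple bond C3-C5, with the pyrone, a six-membered ring made of the ring oxygen, the carbonyl carbon, C4, C6, C1 and C7, with a phenyl group on C1. Same in both too: the right-hand side is one bridged bicyclic molecule. Two bonds form, C4-C3 and C7-C5, and the left-hand side has neither. They close a six-membered carbon ring through C4, C6, C1, C7, C5 and C3, and the carbonyl carbon and ring oxygen now bridge C4 and C7. No bond between two atoms is lost outright; what goes is multiple-bond character. Taking the pyrone with its double bonds drawn out, C4-C6 and C1-C7 each drop to a single bond, C6-C1 rises to a double bond, and C3-C5 is a double bond on the right-hand side.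

One group changes, and it sits on C5. The hydrogen member has a hydrogen there, the hydroxymethyl member a hydroxymethyl group. C5 is itself an atom whose bonds change, so the group stands directly on a reacting atom on both sides: on the left on an end of the triple bond, on the right on the alkene carbon bonded to C7. In the hydroxymethyl member's product, C7 lies between the carbon bearing this group and C1, the carbon bearing the phenyl group.

Reaction energies are ranked with their signs, the more negative being the lower, and not ranked at 1.0 kcal/mol or less apart; at neither level is a structure relaxed again: reactants and products stand as optimised at B3LYP-D3(BJ)/def2-SVP; the four reaction energies are electronic energies, computed for the gas phase; both reaction energies are defined alike: the difference between the separate, relaxed molecules of the two sides, with the left-hand side subtracted.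

For the reaction energy at B3LYP-D3(BJ)/def2-SVP the calculation returns -40.3 kcal/mol for the hydrogen member and -42.5 kcal/mol for the hydroxymethyl member, so that the hydroxymethyl member lies 2.2 kcal/mol lower.

Taken at B3LYP-D3(BJ)/def2-TZVP, the reaction energy is -34.1 kcal/mol in the hydrogen member's case and -35.1 kcal/mol in the hydroxymethyl member's, 1.0 kcal/mol from each other: no lower member is named.

On paper, the hydroxymethyl member's reaction forwards and the hydrogen member's backwards add up to an exchange, whose energy is the hydroxymethyl member's reaction energy less the hydrogen member's.

The step from B3LYP-D3(BJ)/def2-SVP to B3LYP-D3(BJ)/def2-TZVP changes the reaction energy of the hydrogen member by +6.2 kcal/mol and that of the hydroxymethyl member by +7.4 kcal/mol; the difference reads -2.2 kcal/mol at B3LYP-D3(BJ)/def2-SVP and -1.0 kcal/mol at B3LYP-D3(BJ)/def2-TZVP and so changes by 1.2 kcal/mol.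

In this class, where 550 pairs of 320 reactions are counted, 0.6 kcal/mol is the median size of a difference's change, 7.0 kcal/mol that of a reaction energy's shift; in eight pairs out of ten the change is 1.0 kcal/mol or less; a lower member can be named at B3LYP-D3(BJ)/def2-SVP in 430 pairs: at B3LYP-D3(BJ)/def2-TZVP the same member is lower in 391, the other in none, and the call is too close in 39; this pair was itself counted for the class.

If a further pair from the class is to be judged, the difference at B3LYP-D3(BJ)/def2-SVP is kept as the estimate at B3LYP-D3(BJ)/def2-TZVP, with 1.0 kcal/mol either way covering eight cases out of ten; of the 430 ranked pairs the ranking survives in 391; single reaction energies are shifted at least twice as much, 7.0 kcal/mol against 0.6 kcal/mol in the median; agreement between the two settings is counted; the accuracy of either level is a separate matter.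

Carried over unchanged, this pair's difference would be off by 1.2 kcal/mol, outside the 1.0 kcal/mol allowed; and a ranking is possible at B3LYP-D3(BJ)/def2-SVP (the hydroxymethyl member lower) but not at B3LYP-D3(BJ)/def2-TZVP.

How often such an estimate holds was counted on some computed cases of the class; for further cases it may hold less often.

With the geometries unchanged, a better level, ωB97M-V/def2-TZVP, gives reaction energies of -41.7 kcal/mol for the hydrogen member and -43.4 kcal/mol for the hydroxymethyl member.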